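A: Look at `Fc1c(F)c(F)c([S@:7](=[O:4])[S:3][CH:1]2CCCC2)c(F)c1F>>Fc1c(F)c(F)c([S:7][OH:4])c(F)c1F.C1CC[C:1](=[S:3])C1`, the pentafluorophenyl member as drawn. S7 carries the ring, O4 and S3. S3 is joined to C1 of a cyclopentyl ring, and C1 bears H1.

B: And the other member?

A: The 2-fluorophenyl member is `[O:4]=[S@@:7]([S:3][CH:1]1CCCC1)c1ccccc1F`. The one change is the group on S7, directly on an atom of a breaking bond.

B: Which bonds change in the step?

A: H1-O4 forms, H1-C1 breaks and S3-S7 breaks. C1-S3 rises to a double bond and S7-O4 drops to a single bond. The reacting atoms form a ring of five atoms at the transition state. The products are `OSc1c(F)c(F)c(F)c(F)c1F` and `S=C1CCCC1`.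

B: What does the ring on S7 lead one to expect?

A: The forecaster reasoned that a perfluorinated ring would make O4 less basic, and that the hydrogen transfer would suffer. The forecaster argued that the same ring should stabilise the negative character building on S7 and give a better leaving fragment. It judged the bond-breaking to sulfur to be the more demanding component, so the leaving-fragment effect should outweigh the lost basicity at O4. The two effects should partly cancel. The pentafluorophenyl member should have the lower barrier, by a gap that the forecaster guessed.

B: And the calculation?

A: The setting, unless another is named: electronic energy, ωB97M-V/def2-TZVP//B3LYP-D3(BJ)/def2-SVP, the gas phase, with a barrier measured from the reactant at its lowest located minimum. The blind forecast that the pentafluorophenyl member would have the lower barrier holds: the barrier in electronic energy above the reactant at its lowest located minimum at ωB97M-V/def2-TZVP//B3LYP-D3(BJ)/def2-SVP in the gas phase for the 2-fluorophenyl member, 28.3 kcal/mol, is higher than that for the pentafluorophenyl member, 27.0 kcal/mol.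

B: The size of the gap?

A: The blind forecast of 2.5 kcal/mol for the gap by which the pentafluorophenyl member would lie below the other, both barriers taken in electronic energy above the reactant at its lowest located minimum at ωB97M-V/def2-TZVP//B3LYP-D3(BJ)/def2-SVP in the gas phase, came out 1.2 kcal/mol too large, which counts as a hit.

B: From one member to the other, then?

A: In the calculation, the barrier in electronic energy above the reactant at its lowest located minimum at ωB97M-V/def2-TZVP//B3LYP-D3(BJ)/def2-SVP in the gas phase of the pentafluorophenyl member lies 1.3 kcal/mol below that of the 2-fluorophenyl member.

B: Now the transition states. Begin with S3-S7, the bond at S7, then H1-O4 and H1-C1. How far has each come?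

A: Bond orders are Wiberg bond orders in the IAO basis, at B3LYP-D3(BJ)/def2-SVP. At the transition state of the pentafluorophenyl member, H1-O4, H1-C1 and S3-S7 are about equally far along, and at the transition state of the 2-fluorophenyl member, H1-O4, H1-C1 and S3-S7 are about equally far along.

B: And where do they stand along the path?

A: The transition state is central in both members.

B: Set the two members side by side, bond by bond.

A: The two members are about the same in the mean share of their change in bond order that the three forming and breaking bonds have made, the share of its change in bond order that H1-O4 has made, the share of its change in bond order that H1-C1 has made, the share of its change in bond order that S3-S7 has made and the synchronicity, all at the transition state.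

B: Where does the step end?

A: The reaction energy in electronic energy between the separate, relaxed molecules of the two sides at ωB97M-V/def2-TZVP//B3LYP-D3(BJ)/def2-SVP in the gas phase for the 2-fluorophenyl member, 14.1 kcal/mol, is higher than that for the pentafluorophenyl member, 9.3 kcal/mol.

B: And the barriers at the level of the geometries themselves?

A: The barrier in electronic energy above the reactant at its lowest located minimum at B3LYP-D3(BJ)/def2-SVP in the gas phase for the 2-fluorophenyl member, 15.7 kcal/mol, is higher than that for the pentafluorophenyl member, 14.3 kcal/mol.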